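`C[C:3]1=[CH:6]C[CH:7]=[CH:5]1.C[N:4]=[O:8]`

C6-N4 forms and C7-O8 forms: those are the two new bonds to make. C3-C5 rises to a double bond. C6-C3 drops to a single bond, C5-C7 drops to a single bond, and N4-O8 drops to a single bond. Nothing has to break outright in this step; the other four bonds just change order. The whole reaction with its labels: `C[C:3]1=[CH:6]C[CH:7]=[CH:5]1.C[N:4]=[O:8]>>C[C:3]1=[CH:5][C@@H:7]2C[C@H:6]1[N:4](C)[O:8]2`.

The carbon component is methylcyclopentadiene, `CC1=CCC=C1`, labelled `C[C:3]1=[CH:6]C[CH:7]=[CH:5]1`. It is a five-membered carbon ring. Its diene runs C6, C3, C5, C7, with a double bond drawn at each end of that chain and a single bond between C3 and C5. The fifth ring atom is an unlabelled methylene carbon, bonded to both C6 and C7, so it links the two ends of the diene. A methyl group stands on C3, an inner carbon of the diene and the direct neighbour of C6. C5, the other inner carbon, carries one hydrogen, and so do C6 and C7.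

The other molecule is nitrosomethane, `CN=O`, labelled `C[N:4]=[O:8]`: N4 double-bonded to O8, with a methyl group on N4. The reacting atoms at the transition state form a ring of six atoms, and the approach taken here is endo.

The product is `CC1=C[C@@H]2C[C@H]1N(C)O2`, labelled `C[C:3]1=[CH:5][C@@H:7]2C[C@H:6]1[N:4](C)[O:8]2`, a bridged bicycle with seven ring atoms. C6 and C7 are the bridgeheads. Three bridges join them: the methylene carbon alone, the pair C3 and C5, and the pair N4 and O8. The drawn six-membered ring runs C6, C3, C5, C7, O8, N4. The ring methyl group stays on C3, now a carbon of the product's one double bond and still bonded to C6, the bridgehead that carries the nitrogen. The other methyl group stays on N4, between C6 and O8.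

34 reactions that we have computed ourselves make up a card of this reaction's class: each, as drawn, a hetero-Diels-Alder reaction of a diene with a heterodienophile, each with a path that joins its two ends; all of them are computed here along the path that takes the endo approach, form pairings other than those of a cyclopentadiene, a furan, butadiene, a 1-substituted open-chain diene or a 2-substituted open-chain diene with an aliphatic aldehyde, and have 7 to 9 non-hydrogen atoms in all. The level is ωB97M-V/def2-TZVP//B3LYP-D3(BJ)/def2-SVP in the gas phase, the energies are electronic, and a barrier counts from the separated molecules. Eight of ten barriers of the card lie between 11.8 kcal/mol and 19.4 kcal/mol; the median is 13.6 kcal/mol. The card's test on itself: each member is left out in turn and given the median of the others; the mean absolute error is 2.8 kcal/mol, and 59% of the estimates lie within two kcal/mol. This reaction's own estimate, made without it, is 13.6 kcal/mol. The barrier from the calculation itself is 12.7 kcal/mol. Among the card's barriers this one lies inside the span that holds eight of ten. The estimate is 0.9 kcal/mol too high; this miss is smaller than the card's mean error, 2.8 kcal/mol. At the saddle point, C6-N4 measures 1.66 Å to 1.97 Å in eight of ten of the card's reactions, 1.93 Å by the card's estimate and 1.83 Å in the calculation; C7-O8 measures 2.06 Å to 2.64 Å in eight of ten of the card's reactions, 2.57 Å by the card's estimate and 2.50 Å in the calculation. As judged by how far its bonds have changed, the saddle point is early.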